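In `Fc1c(F)c(F)c([C:5]#[N+:9][CH2-:8])c(F)c1F.COC(=O)[C:4]#[N:3]>>COC(=O)[C:4]1=[N:3][CH2:8][N:9]=[C:5]1c1c(F)c(F)c(F)c(F)c1F`, two bonds have to be made, C5-C4 and C8-N3, and none has to be broken outright. The product is a five-membered ring. The step drawn here, read from left to right, is a 1,3-dipolar cycloaddition of a nitrile ylide to a cyano group. Partner A is `[CH2-:8][N+:9]#[C:5]c1c(F)c(F)c(F)c(F)c1F`, which bears C5, C8 and N9, and partner B is `COC(=O)[C:4]#[N:3]`, which bears N3 and C4. As drawn, partner A has a formal positive charge on N9 and a formal negative charge on C8, the methylene end, while C5 carries the pentafluorophenyl ring. In partner B, C4 carries the ester group and N3 is the end atom of the cyano group. The triple bonds C4-N3 and C5-N9 appear as double bonds in the product, and C8-N9 is drawn as a single bond on both sides. In the new ring, C8 links the two nitrogen atoms, the ester group stays on C4 and the pentafluorophenyl ring stays on C5.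

How long are the two new bonds at the saddle point? The optimised structure has lengths of 2.22 Å for C5-C4 and 2.41 Å for C8-N3 at the transition state. The other end of the path has C5-C4 at 1.50 Å at the product end of the path and C8-N3 at 1.45 Å. The bond orders are of Wiberg's kind, in the IAO basis and the charges are IAO charges, at B3LYP-D3(BJ)/def2-SVP. Which of the two new bonds has come further? The saddle point carries a C5-C4 bond order of 0.26 at the transition state and a C8-N3 bond order of 0.21. C5-C4 and C8-N3 are about equally far along at the transition state. The same structure has a C4-N3 bond order of 2.59 at the transition state and a C8-N9 bond order of 1.54. Where between reactants and product does it lie? The two forming bonds have made 23% of their change in bond order on average, and the saddle point is early. Along the path the bonds change in one stage.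

Which partner gives electrons on the way there? Partner A has given up 0.21 e of charge at the transition state, and partner B has taken up 0.21 e of charge at the transition state. Which atoms of the new C8-N3 bond show this? On the methylene end, the path runs from a charge of -0.24 e on C8 at the reactant end of the path to a charge of -0.14 e on C8 at the transition state. On the nitrogen of the cyano group, it runs from a charge of -0.19 e on N3 at the reactant end of the path to a charge of -0.27 e on N3 at the transition state. Which pairing of frontier orbitals lies closer? The gap from the HOMO of partner B to the LUMO of partner A at B3LYP-D3(BJ)/def2-SVP, 6.6 eV, is larger than the gap from the HOMO of partner A to the LUMO of partner B at B3LYP-D3(BJ)/def2-SVP, 3.8 eV.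

The next question concerns energies, and here the level is PBE0-D3(BJ)/def2-SVP//B3LYP-D3(BJ)/def2-SVP in the gas phase, energies are told in electronic energy and a barrier is measured from the separated molecules, save where something else is named. What does it cost to bend each partner into shape? The electronic distortion energy of partner B at B3LYP-D3(BJ)/def2-SVP in the gas phase, 6.3 kcal/mol, is smaller than that of partner A, 11.5 kcal/mol. Against this cost stands an electronic interaction energy of -20.7 kcal/mol between the two distorted partners at the transition state at B3LYP-D3(BJ)/def2-SVP in the gas phase.

How high is the barrier? The calculation gives a barrier that comes to -3.6 kcal/mol above the separated molecules, in electronic energy at PBE0-D3(BJ)/def2-SVP//B3LYP-D3(BJ)/def2-SVP in the gas phase. The same saddle point carries a barrier that comes to 5.6 kcal/mol above the complex of the two partners, in electronic energy at PBE0-D3(BJ)/def2-SVP//B3LYP-D3(BJ)/def2-SVP in the gas phase. The separated molecules first bind to a complex that lies 9.2 kcal/mol below them; the saddle point lies above that complex and below the separated molecules: hence the minus sign. The depth of the complex is no sharp number here: in a double-zeta basis close partners borrow each other's basis functions, and that lowers both the complex and the transition state by a few kcal/mol against the separated molecules. Where does the step end? The two sides of the drawn equation are separated by a -76.6 kcal/mol reaction energy between the separate, relaxed molecules of the two sides, in electronic energy at PBE0-D3(BJ)/def2-SVP//B3LYP-D3(BJ)/def2-SVP in the gas phase. PBE0-D3(BJ)/def2-SVP puts this step's reaction energy too low: on the same geometries ωB97M-V/def2-TZVP gives -70.4 kcal/mol.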